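`COC(=O)[C:7](C#N)=[N+:5]=[N-:3].CC[C:9](C)=[S:8]`

Keep your eye on two bonds that have to be made, C7-S8 and N3-C9, while you read this reaction: `COC(=O)[C:7](C#N)=[N+:5]=[N-:3].CC[C:9](C)=[S:8]>>CC[C@:9]1(C)[N:3]=[N:5][C@:7](C#N)(C(=O)OC)[S:8]1`. As drawn, from left to right, this step is a 1,3-dipolar cycloaddition of a diazo compound to a thiocarbonyl group.

And what has to be broken? No pair of atoms bonded on the left comes apart on the right; at C7-N5 and at S8-C9 the change is one of order.

So what are the two molecules? The one on the left, `COC(=O)[C:7](C#N)=[N+:5]=[N-:3]`, is the diazo compound. Its C7 carries a methyl ester group and a cyano group and is double-bonded to N5, which has a formal plus charge. N5 is double-bonded in turn to the terminal N3, which has a formal minus charge. The partner, `CC[C:9](C)=[S:8]`, is the thiocarbonyl compound: C9 carries a methyl group and an ethyl group and is double-bonded to S8, which has no other neighbour.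

Which end meets which? S8 joins C7, and N3 joins C9. You can see that the two ends of the chain C7, N5, N3 each take one end of the double bond between S8 and C9.

What becomes of the old double bonds? C7-N5 drops to a single bond. S8-C9 drops to a single bond. Between N5 and N3 the drawing has a double bond on both sides of the arrow. The ester and cyano groups stand the same on both sides.

The product, `CC[C@:9]1(C)[N:3]=[N:5][C@:7](C#N)(C(=O)OC)[S:8]1`, is new by its ring of five atoms: S8, C7, N5, N3 and C9. Both formal charges are gone. C7 now bears S8, N5, the ester group and the cyano group; C9 bears S8, N3, the methyl group and the ethyl group, and both are drawn as stereocentres.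

Geometries from B3LYP-D3(BJ)/def2-SVP; on them electronic energies in the gas phase, barriers from the separated molecules. 7.7 kcal/mol at B3LYP-D3(BJ)/def2-SVP, 12.1 kcal/mol at B3LYP-D3(BJ)/def2-TZVP: this step's barrier moves by +4.4 kcal/mol between the two. That move has a median of +2.9 kcal/mol in its class (30 steps computed alike) and runs from +1.9 kcal/mol to +3.8 kcal/mol in eight of ten: this step lies over the upper end of that span. For a next step of this class computed alike: add the class's median to the barrier at B3LYP-D3(BJ)/def2-SVP and allow for 1.0 kcal/mol: in eight of ten or more of these steps the sum lay that near the barrier at B3LYP-D3(BJ)/def2-TZVP. This step's own sum, 10.6 kcal/mol, misses its barrier at B3LYP-D3(BJ)/def2-TZVP by 1.5 kcal/mol: more than the allowance; without the median added the miss is 4.4 kcal/mol; this step is itself among the 30 steps counted.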